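`Oc1[cH:4][cH:2][cH:5][nH:1]1>>OC1=[C-:4][CH2:2][CH+:5][NH:1]1`

A hydrogen shifts between two neighbouring ring carbons: C4-H4 breaks and C2-H4 forms. The reactant as drawn is a five-membered ring of four carbons and one nitrogen, with a hydroxyl group on the carbon beside the nitrogen. The product as drawn keeps this ring and carries a formal negative charge on one carbon and a formal positive charge on another.

In the order reactant end of the path, transition state, product end, the bonds that change have these Wiberg orders (IAO basis, at B3LYP-D3(BJ)/def2-SVP): C2-H4 0.00, 0.66, 0.90; C4-H4 0.95, 0.22, 0.01; C2-C5 1.60, 1.23, 1.03; C5-N1 1.18, 1.35, 1.57.

In the mode that belongs to the single imaginary frequency of 765i cm-1 at the transition state, C4-H4 has the largest share of the stretching of the two forming and breaking bonds: 93%.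

The IAO charges on the named atoms, at B3LYP-D3(BJ)/def2-SVP, in e, again at the reactant end of the path, the transition state and the product end: H4 0.13, 0.26, 0.18; C4 -0.29, -0.44, -0.44; C2 -0.20, -0.25, -0.26; C5 -0.12, -0.10, -0.02; N1 -0.24, -0.17, -0.14.

C4 is the ring carbon next to the carbon that bears the hydroxyl group, and the product drawing places the formal negative charge on it. In the calculation, the largest shift toward negative charge among the named atoms on the way to the transition state is C4's: 0.15 e. H4 is the migrating hydrogen, bonded to C4 in the reactant drawing and to the methylene carbon C2 in the product drawing. The computed charges show that on the way to the transition state H4 has become more positive by 0.13 e: the largest such shift among the named atoms.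

Summed without regard to sign, the charge on the named atoms is larger at the transition state than at either end of the path.

For the passage of H4 from C4 to C2 the calculation gives a barrier in electronic energy above the minimum at the reactant end of the path at ωB97M-V/def2-TZVP//B3LYP-D3(BJ)/def2-SVP in the gas phase that comes to 78.3 kcal/mol.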